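The bonds to be made and broken run between the labelled atoms of this drawing: `C[N+:9](=[CH2:1])[N-:7]C(=O)C(F)(F)F.CO[C:5](C)=[CH2:8]>>CO[C@:5]1(C)[CH2:1][N:9](C)[N:7](C(=O)C(F)(F)F)[CH2:8]1`. As drawn, from left to right, this step is a 1,3-dipolar cycloaddition of an azomethine imine to an alkene.

On the left stand two separate molecules. The dipole is a chain of three atoms, C1, N9 and N7. C1 is a methylene end joined to N9 by a double bond. N9 carries the formal positive charge and a methyl group, and N7 carries the formal negative charge and the trifluoroacetyl group. The alkene is a small enol ether: its double bond joins C5 to C8, C8 is a methylene end, and C5 holds a methoxy group and a methyl group.

On the right stands one molecule, a saturated ring of five atoms, three carbons and two nitrogens. Two bonds form: C1-C5 joins the methylene end of the dipole to the substituted alkene carbon, and N7-C8 joins the negatively charged nitrogen to the methylene end of the alkene. C1-N9 drops to a single bond, and C5-C8 drops to a single bond. No atom leaves either molecule, and no link between two atoms is lost outright. Both formal charges are gone on the right, where N7 is an amide nitrogen bonded to N9 in the ring. C5 is drawn there as a stereocentre.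

The class is one in which two molecules become one; a reaction energy here is the product side's energy less the reactant side's, taken between the separate, relaxed molecules of the two sides; the level is B3LYP-D3(BJ)/def2-SVP in the gas phase, for geometries and harmonic frequencies too; 298.15 K, every species an ideal gas at 1 atm. This step's reaction energy is -38.2 kcal/mol in electronic energy and -19.1 kcal/mol in free energy: a correction of +19.1 kcal/mol. Two molecules end as one, so free motion has turned into vibration: the entropy term alone comes to +16.0 kcal/mol; zero-point energy and thermal enthalpy make up the other +3.1 kcal/mol of the correction. Class aside, over 22,021 computed steps in which two molecules become one, none larger than 28 non-hydrogen atoms, the median correction is +18.1 kcal/mol, four in five from +16.1 kcal/mol to +19.7 kcal/mol; a step of an unknown class can go by this: add 18.1 kcal/mol to its electronic reaction energy, give or take 2.0 kcal/mol. The margin is too narrow for some kinds of joining, though, whose correction is only about 15 kcal/mol. Counting this class alone, 238 steps give a median correction of +18.7 kcal/mol, four in five between +17.7 kcal/mol and +19.7 kcal/mol; the step told here stands inside that range. Knowing the class sharpens the estimate: add 18.7 kcal/mol to the electronic reaction energy of a further step to reach the one in free energy, margin 1.0 kcal/mol, as far as that range reaches from the median; what the margin covers is the correction's spread, not the error of a reaction energy. Here the rule by the count of molecules yields -20.1 kcal/mol and the calculation -19.1 kcal/mol: a gap of 1.0 kcal/mol, inside that rule's margin of 2.0 kcal/mol. With the class's median instead, -38.2 kcal/mol plus 18.7 kcal/mol makes -19.5 kcal/mol, 0.4 kcal/mol away from the computed -19.1 kcal/mol, inside the class's margin of 1.0 kcal/mol; here the class's rule comes nearer.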